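The bonds to make and break in `C[CH2:5][OH:3].N#Cc1cccc([N:1]=[CH2:7])c1>>C[CH:5]=[O:3].N#Cc1cccc([NH:1][CH3:7])c1` are these: H5-C7 and H3-N1 form, and H5-C5 and O3-H3 break. The alcohol `C[CH2:5][OH:3]` gives up H3 from its oxygen O3 and H5 from its carbon C5. The imine `[CH2:7]=[N:1]c1cccc(C#N)c1` takes the former H3 on its nitrogen N1 and the former H5 on its methylene end C7. On the alcohol side, C5-O3 rises to a double bond, and that leaves `CC=O`. On the imine side, C7-N1 drops to a single bond, and that leaves `CNc1cccc(C#N)c1`, with the cyano group on the ring drawn alike on both sides.

As drawn, from left to right, this step is an uncatalysed transfer of two hydrogens from an alcohol to an imine.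

The drawing tells me which atoms have to travel, and it stops there. For a height I need a calculation, and a computed barrier is always a barrier at some level. The saddle point of this step and the minima on both sides were optimised at B3LYP-D3(BJ)/def2-SVP, and every other level here is a single point on those geometries. How high is the barrier at the geometry's own level? What does it come to at the other levels on those structures? What happens to the reaction energy? And which way does each shift go, and by how much?

The setting, unless another is named: electronic energy, B3LYP-D3(BJ)/def2-SVP, the gas phase, with a barrier measured from the separated molecules. The step carries a 15.7 kcal/mol barrier above the separated molecules, in electronic energy at B3LYP-D3(BJ)/def2-SVP in the gas phase. The next level leaves off the dispersion term. The step there has a 21.0 kcal/mol barrier above the separated molecules, in electronic energy at B3LYP/def2-SVP//B3LYP-D3(BJ)/def2-SVP in the gas phase. The last level brings another functional and another basis set. On those structures the step has a 25.3 kcal/mol barrier above the separated molecules, in electronic energy at ωB97X-D/def2-TZVP//B3LYP-D3(BJ)/def2-SVP in the gas phase.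

Now the two sides as finished molecules, in the same order of levels. The geometry's own level gives a reaction energy that comes to -16.0 kcal/mol between the separate, relaxed molecules of the two sides, in electronic energy at B3LYP-D3(BJ)/def2-SVP in the gas phase. With the dispersion term left off, the calculation has a reaction energy that comes to -15.8 kcal/mol between the separate, relaxed molecules of the two sides, in electronic energy at B3LYP/def2-SVP//B3LYP-D3(BJ)/def2-SVP in the gas phase. The last level comes out with a reaction energy that comes to -14.5 kcal/mol between the separate, relaxed molecules of the two sides, in electronic energy at ωB97X-D/def2-TZVP//B3LYP-D3(BJ)/def2-SVP in the gas phase.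

Now the shifts in the barrier, taken against the geometry's own level. At B3LYP-D3(BJ)/def2-SVP, in electronic energy, the D3(BJ) dispersion term lowers the barrier, counted from the separated molecules, by 5.3 kcal/mol. For the last level, going from B3LYP-D3(BJ)/def2-SVP to ωB97X-D/def2-TZVP//B3LYP-D3(BJ)/def2-SVP, in electronic energy in the gas phase, raises the barrier, counted from the separated molecules, by 9.6 kcal/mol.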